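Notes to self on this one. The forecaster saw the structures, the bonds that change, the level and the medium, and it saw no number from the calculation: no barrier and no length.

The reaction as drawn: `c1c(-c2ccc(cc2)OC)cc2ccc[c:3]([O-:8])c2c1.[CH3:9][Br:2]>>[CH3:9][O:8][c:3]1cccc2cc(-c3ccc(OC)cc3)ccc21.[Br-:2]`

As drawn, the step is a displacement of halide from an alkyl halide by an aryloxide.

Reading the drawing: O8 stands on ring carbon C3 and carries the negative charge. C9 is the methyl carbon of the bromomethane and is bonded to Br2. O8-C9 forms and C9-Br2 breaks. In the product O8 bears the new methyl group, and Br2 appears as bromide. The methoxyphenyl group stands on the other ring and appears unchanged on both sides.

Now the forecast. The forecaster judged bromide a good leaving group and the methyl carbon easy to reach. The forecaster reasoned that the negative charge would spread into the ring, so that O8 would attack less readily than a simple alkoxide oxygen. The forecaster reasoned that charge would have to shift partly from the oxygen onto the departing bromide, and that this would give a real barrier. That barrier should be higher than one for a localized alkoxide. The forecaster expected a clearly exothermic step and a somewhat early transition state. On that picture C9-Br2 should be stretched past its normal length, while O8-C9 should remain far from its final length. The forecaster guessed one value for the barrier and one for each of the two bonds.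

Now to the calculation. OrbMol v2 (a neural network potential) provided energies and geometries. Gas-phase electronic energy is meant, counted from the complex of the two partners, except where stated.

How high is the step? This step has a barrier of 10.8 kcal/mol. The blind forecast of 12.0 kcal/mol for the barrier turned out 1.2 kcal/mol too high. The path began from one initial conformer.

GFN2-xTB gave both the charges and the Wiberg bond orders. How far have the bonds changed? The saddle point shows O8-C9 with a bond order of 0.34 in the transition structure, C9-Br2 with a bond order of 0.57 and C3-O8 with a bond order of 1.34.

Now the lengths, and the breaking bond comes up here. The optimised structures give a C9-Br2 length of 1.97 Å at the reactant end of the path and C9-Br2 at 2.35 Å at the transition state. The forecast of 2.32 Å for C9-Br2 came out 0.03 Å too short.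

Then the forming bond. Here the optimised structures give an O8-C9 distance of 1.43 Å at the product end of the path and O8-C9 at 2.02 Å in the transition state. The guess of 2.02 Å for O8-C9 came out right to the printed digit. The potential imitates ωB97M-V in def2-TZVPD.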